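Let us start with what the board shows: `O=c1o[cH:5][c:7](C(F)(F)F)[cH:1][cH:9]1.c1coc([C:2]#[CH:4])n1>>O=C1O[C@@H:5]2[C:7](C(F)(F)F)=[CH:1][C@H:9]1[CH:4]=[C:2]2c1ncco1`. On the ring, C9 stands next to the carbonyl carbon, C5 stands next to the ring oxygen, and the trifluoromethyl group sits on C7, between C5 and C1. On the alkyne, C4 carries a hydrogen and C2 carries the oxazol-2-yl ring. Two bonds form, C9-C4 and C5-C2, and the ring oxygen and the carbonyl carbon remain as a bridge between C5 and C9. C1-C7 rises to a double bond, C9-C1 drops to a single bond, C7-C5 drops to a single bond and C2-C4 drops from a triple to a double bond.

Now we make one change. Hydrogen takes the place of the oxazol-2-yl ring on C2. The partner of `O=c1ccc(C(F)(F)F)co1` is then `C#C`, and we have the hydrogen member beside the oxazol-2-yl member. The group we vary sits directly on an atom that takes on a new bond.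

What can the structures alone tell us about the barrier? The forecaster judged the ring partner to be electron-poor. The forecaster reasoned that the unsubstituted alkyne would be a poor partner, with no polarization and no conjugation to call on. It reasoned that the oxazol-2-yl ring would polarize the triple bond and delocalize electron density at C2 in the transition state. The forecaster expected the oxazol-2-yl member to have the lower barrier, and it guessed a size for the gap.

What follows is electronic energy at ωB97M-V/def2-TZVP on geometries from B3LYP-D3(BJ)/def2-SVP in the gas phase wherever nothing else is named, with each barrier counted from the separated molecules. The blind forecast that the oxazol-2-yl member would have the lower barrier holds: the barrier in electronic energy above the separated molecules at ωB97M-V/def2-TZVP//B3LYP-D3(BJ)/def2-SVP in the gas phase for the oxazol-2-yl member, 18.9 kcal/mol, is lower than that for the hydrogen member, 22.6 kcal/mol. On the size of the gap, the blind forecast of 3.0 kcal/mol for the gap by which the oxazol-2-yl member would lie below the other, both barriers taken in electronic energy above the separated molecules at ωB97M-V/def2-TZVP//B3LYP-D3(BJ)/def2-SVP in the gas phase, came out 0.7 kcal/mol too small, which counts as a hit. Setting the two members side by side, the barrier in electronic energy above the separated molecules at ωB97M-V/def2-TZVP//B3LYP-D3(BJ)/def2-SVP in the gas phase of the oxazol-2-yl member lies 3.7 kcal/mol below that of the hydrogen member.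

Let us look at the two saddle points. The group stands on C2. The next bond to ask about is C5-C2. We find that C5-C2 at the transition state of the hydrogen member, 2.16 Å, is shorter than that bond at the transition state of the oxazol-2-yl member, 2.21 Å. Across the ring we have the other new bond, and here C9-C4 at the transition state of the oxazol-2-yl member, 2.26 Å, is shorter than that bond at the transition state of the hydrogen member, 2.31 Å. Now we read each member by itself. In the hydrogen member, C5-C2 at the transition state of the hydrogen member, 2.16 Å, is shorter than C9-C4, 2.31 Å. In the oxazol-2-yl member, C9-C4 at the transition state of the oxazol-2-yl member, 2.26 Å, is longer than C5-C2, 2.21 Å.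

Distances are one reading of a saddle point, and we want a second. The bond orders are of Wiberg's kind, in the IAO basis, at B3LYP-D3(BJ)/def2-SVP. How far have the forming bonds come? We see that the mean share of their change in bond order that the two forming bonds have made at the transition state of the hydrogen member, 33%, and that at the transition state of the oxazol-2-yl member, 32%, are about the same. Taking the oxazol-2-yl member alone, C5-C2 and C9-C4 are about equally far along at the transition state of the oxazol-2-yl member. How evenly do the bonds change? On that question, the synchronicity at the transition state of the hydrogen member, 0.91, is smaller than that at the transition state of the oxazol-2-yl member, 0.99. Where do the saddle points stand on the path? The transition state is early in both members.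

Now the other end of the step, the bridged product `O=C1O[C@H]2C(c3ncco3)=C[C@@H]1C=C2C(F)(F)F` and its counterpart `O=C1O[C@H]2C=C[C@@H]1C=C2C(F)(F)F`. Between the two ends of the step, the reaction energy in electronic energy between the separate, relaxed molecules of the two sides at ωB97M-V/def2-TZVP//B3LYP-D3(BJ)/def2-SVP in the gas phase for the oxazol-2-yl member, -46.2 kcal/mol, is lower than that for the hydrogen member, -41.0 kcal/mol. Back to the two barriers: the barrier in electronic energy above the separated molecules at B3LYP-D3(BJ)/def2-SVP in the gas phase for the oxazol-2-yl member, 13.9 kcal/mol, is lower than that for the hydrogen member, 18.4 kcal/mol.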